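`O[C:8](O)=[O:9].C[NH:5][NH2:7]`

Let's begin with the bonds, and I want you to read them off the structures yourselves. Two bonds have to be made, H5-C8 and H7-O9. Two have to be broken, N5-H5 and N7-H7. What happens to the atoms in between? N5-N7 rises to a double bond, and C8-O9 drops to a single bond.

Now look at the molecules that carry these atoms. On the left you have `[O:9]=[C:8](O)O`, where C8 holds two hydroxyl groups and the doubly bonded O9. Beside it stands `C[NH:5][NH2:7]`, where N5 bears the methyl group and H5, and N7 bears H7 and one further hydrogen. Each nitrogen gives up one hydrogen. Where do those hydrogens go? H5 lands on C8 and H7 lands on O9, which leaves you with `[H]/[N:7]=[N:5]\C` and `O[CH:8](O)[OH:9]`. All of this is one reaction step, and at its saddle point the reacting atoms form a ring of six atoms: C8, O9, H7, N7, N5 and H5.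

The saddle point and the minima on both sides were optimised at B3LYP-D3(BJ)/def2-SVP. Every other level here is a single point on those geometries. So ask yourself two questions. How high is this barrier? And how far does the number differ from one level to the next? What follows is electronic energy at B3LYP-D3(BJ)/def2-SVP in the gas phase wherever nothing else is named, with each barrier counted from the separated molecules.

Take the dispersion term to begin with. At B3LYP-D3(BJ)/def2-SVP, in electronic energy, the D3(BJ) dispersion term lowers the barrier, counted from the separated molecules, by 4.0 kcal/mol. Now bring in the second functional, with its own basis set, ωB97M-V/def2-TZVP. Set against B3LYP-D3(BJ)/def2-SVP, ωB97M-V/def2-TZVP//B3LYP-D3(BJ)/def2-SVP raises the barrier, counted from the separated molecules, by 11.1 kcal/mol, both in electronic energy in the gas phase.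

And the barriers themselves? On the geometries optimised at B3LYP-D3(BJ)/def2-SVP, the saddle point's and those of the minima on both sides, the barrier in electronic energy above the separated molecules in the gas phase comes to 54.4 kcal/mol at B3LYP-D3(BJ)/def2-SVP, 58.3 kcal/mol at B3LYP/def2-SVP and 65.5 kcal/mol at ωB97M-V/def2-TZVP.

Now turn from the saddle point to the two sides of the step. What separates the products from the reactants? The calculation gives a 33.4 kcal/mol reaction energy in electronic energy between the separate, relaxed molecules of the two sides at B3LYP-D3(BJ)/def2-SVP in the gas phase. Beside it you can write a 33.3 kcal/mol reaction energy in electronic energy between the separate, relaxed molecules of the two sides at B3LYP/def2-SVP//B3LYP-D3(BJ)/def2-SVP in the gas phase. The third entry on your list is a 30.5 kcal/mol reaction energy in electronic energy between the separate, relaxed molecules of the two sides at ωB97M-V/def2-TZVP//B3LYP-D3(BJ)/def2-SVP in the gas phase.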